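`CC(=O)c1cc(C(C)=O)c[n:4]c1.C[C:6](=[O:7])[O:5][OH:3]`

What do people mean by "the barrier" of a step, when one saddle point seems to come with so many different numbers?

Let us build the answer up from the structures. N4 is a ring nitrogen with no substituent on it, and the two acetyl groups stand on ring carbons meta to it. On the other molecule, O3 carries H3 and is bonded to O5, and O5 sits on C6, whose carbonyl oxygen is O7. The whole step as drawn is `CC(=O)c1cc(C(C)=O)c[n:4]c1.C[C:6](=[O:7])[O:5][OH:3]>>CC(=O)c1cc(C(C)=O)c[n+:4]([O-:3])c1.C[C:6]([OH:7])=[O:5]`. Comparing the two sides, N4-O3 forms, H3-O7 forms, O3-H3 breaks and O3-O5 breaks. As drawn, from left to right, this step is an oxidation of a pyridine at nitrogen to its N-oxide by a peracid.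

Before any calculation, a blind forecast was made for this step. The forecaster reasoned that the two acetyl groups would draw electron density away from N4. It reasoned that a less nucleophilic nitrogen would attack O3 reluctantly and that the barrier would be raised. The forecaster expected a step that runs downhill, with the cost of breaking the peroxide bond repaid by the new bonds. It thought the deactivated nitrogen would moderate that gain.

Now we need a footing for the numbers: energies are given in electronic energy at ωB97M-V/def2-TZVP//B3LYP-D3(BJ)/def2-SVP in the gas phase and a barrier is counted from the separated molecules, unless something else is named. On that footing the saddle point stands at a 25.0 kcal/mol barrier above the separated molecules, in electronic energy at ωB97M-V/def2-TZVP//B3LYP-D3(BJ)/def2-SVP in the gas phase. The blind forecast of 19.0 kcal/mol for the barrier in electronic energy above the separated molecules at ωB97M-V/def2-TZVP//B3LYP-D3(BJ)/def2-SVP in the gas phase proved 6.0 kcal/mol too low.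

Keep the same saddle point and change the kind of energy. Zero-point energy comes in with a 24.4 kcal/mol barrier above the separated molecules, in electronic energy with zero-point energy at ωB97M-V/def2-TZVP//B3LYP-D3(BJ)/def2-SVP in the gas phase. Enthalpy gives a 24.6 kcal/mol barrier above the separated molecules, in enthalpy at ωB97M-V/def2-TZVP//B3LYP-D3(BJ)/def2-SVP in the gas phase. Free energy brings a 35.2 kcal/mol barrier above the separated molecules, in free energy (harmonic, 1 atm) at ωB97M-V/def2-TZVP//B3LYP-D3(BJ)/def2-SVP in the gas phase. Treating the low modes separately yields a 37.0 kcal/mol barrier above the separated molecules, in free energy (low modes after Grimme, 1 atm) at ωB97M-V/def2-TZVP//B3LYP-D3(BJ)/def2-SVP in the gas phase.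

The standard state is the reference condition at which each species in a free energy is counted, a fixed concentration for dissolved molecules and a fixed pressure for gases. Counting by concentration gives a 33.3 kcal/mol barrier above the separated molecules, in free energy (harmonic, 1 M) at ωB97M-V/def2-TZVP//B3LYP-D3(BJ)/def2-SVP in the gas phase. The low-mode treatment on that footing gives a 35.1 kcal/mol barrier above the separated molecules, in free energy (low modes after Grimme, 1 M) at ωB97M-V/def2-TZVP//B3LYP-D3(BJ)/def2-SVP in the gas phase.

Next, hold the geometries still and vary the method. With the saddle point and the minima on both sides kept as optimised at B3LYP-D3(BJ)/def2-SVP, the barrier in electronic energy above the separated molecules in the gas phase comes to 14.9 kcal/mol at B3LYP-D3(BJ)/def2-SVP, 16.3 kcal/mol at B3LYP-D3(BJ)/def2-TZVP, 27.8 kcal/mol at M06-2X/6-31G(d), 19.9 kcal/mol at PBE0-D3(BJ)/def2-TZVP and 25.0 kcal/mol at ωB97M-V/def2-TZVP. Take the steps away from the geometry's own level one at a time. For the wider basis, in electronic energy in the gas phase, the change from B3LYP-D3(BJ)/def2-SVP to B3LYP-D3(BJ)/def2-TZVP//B3LYP-D3(BJ)/def2-SVP raises the barrier, counted from the separated molecules, by 1.4 kcal/mol. For the second functional, in electronic energy in the gas phase, the change from B3LYP-D3(BJ)/def2-SVP to PBE0-D3(BJ)/def2-TZVP//B3LYP-D3(BJ)/def2-SVP raises the barrier, counted from the separated molecules, by 5.0 kcal/mol. For the third, in electronic energy in the gas phase, the change from B3LYP-D3(BJ)/def2-SVP to M06-2X/6-31G(d)//B3LYP-D3(BJ)/def2-SVP raises the barrier, counted from the separated molecules, by 12.9 kcal/mol.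

The medium comes last. Acetonitrile has two models here: at B3LYP-D3(BJ)/def2-SVP, in electronic energy, a conductor-like polarizable continuum model of acetonitrile in place of the gas phase lowers the barrier, counted from the separated molecules, by 5.2 kcal/mol, and at B3LYP-D3(BJ)/def2-SVP, in electronic energy, the SMD (solvation model based on density) continuum model of acetonitrile in place of the gas phase lowers the barrier, counted from the separated molecules, by 4.4 kcal/mol. Toluene also has two: at B3LYP-D3(BJ)/def2-SVP, in electronic energy, a conductor-like polarizable continuum model of toluene in place of the gas phase lowers the barrier, counted from the separated molecules, by 2.8 kcal/mol, and at B3LYP-D3(BJ)/def2-SVP, in electronic energy, the SMD (solvation model based on density) continuum model of toluene in place of the gas phase lowers the barrier, counted from the separated molecules, by 2.3 kcal/mol.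

That leaves where the step leads. The step has a reaction energy that comes to -19.7 kcal/mol between the separate, relaxed molecules of the two sides, in electronic energy at ωB97M-V/def2-TZVP//B3LYP-D3(BJ)/def2-SVP in the gas phase. The blind forecast of -23.0 kcal/mol for the reaction energy in electronic energy between the separate, relaxed molecules of the two sides at ωB97M-V/def2-TZVP//B3LYP-D3(BJ)/def2-SVP in the gas phase proved 3.3 kcal/mol too low. The path has a reaction energy that comes to -28.6 kcal/mol between the minima at the two ends of the path, in electronic energy at ωB97M-V/def2-TZVP//B3LYP-D3(BJ)/def2-SVP in the gas phase. The geometry's own level has a reaction energy that comes to -32.9 kcal/mol between the minima at the two ends of the path, in electronic energy at B3LYP-D3(BJ)/def2-SVP in the gas phase.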